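Two bonds have to be made in `C[Si](C)(C)[N:7]=[N+:2]=[N-:9].CC(=O)N[CH:4]=[CH2:8]>>CC(=O)N[C@H:4]1[N:9]=[N:2][N:7]([Si](C)(C)C)[CH2:8]1`: N7-C8 and N9-C4. Two drawn double bonds have to give way to single bonds: N7-N2 and C8-C4.

As drawn, from left to right, this step is a 1,3-dipolar cycloaddition of an azide to an alkene.

What are the two molecules? The first is trimethylsilyl azide, a chain of three nitrogens: N7, N2 and N9. N7 carries the silicon, and the silicon carries three methyl groups. N2, the middle atom of the chain, bears the formal positive charge. N9, the end atom, bears the formal negative charge and has no substituent. N7-N2 and N2-N9 are both drawn as double bonds.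

The second molecule is an alkene with two unlike ends. C4 carries one hydrogen and the nitrogen of an acetamide group; that nitrogen also carries a hydrogen and the acetyl group. C8 is a methylene end with two hydrogens.

Which end of the azide meets which end of the alkene? The silylated N7 meets the methylene end: N7-C8 forms. The bare end N9 meets the carbon with the acetamide group: N9-C4 forms. N7-N2 drops to a single bond, and C8-C4 drops to a single bond. N2-N9 is drawn double on both sides of the arrow.

What stands at the saddle point? There the reacting atoms N7, N2, N9, C4 and C8 form a ring of five atoms.

What is new in the product? A five-membered ring of three nitrogens and two carbons, with C4 drawn as a stereocentre. The formal charges of the azide are gone.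

Counted from the separated molecules: electronic energies, gas phase, geometries from B3LYP-D3(BJ)/def2-SVP throughout. -9.7 kcal/mol: by so much this step's barrier moves from B3LYP/def2-SVP, 27.0 kcal/mol, to B3LYP-D3(BJ)/def2-SVP, 17.3 kcal/mol. Among the 443 steps of its class computed alike the median move is -7.8 kcal/mol; between -9.4 kcal/mol and -6.3 kcal/mol lie eight of ten: this step lies under the lower end of that span. What to allow for on a next step of this class computed alike: 1.6 kcal/mol around the barrier at B3LYP/def2-SVP with the class's median added, as in eight of ten or more of these steps. Tried on this step: 19.2 kcal/mol expected, 17.3 kcal/mol found at B3LYP-D3(BJ)/def2-SVP: off by 1.9 kcal/mol, outside the allowance.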